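How far along its path does the saddle point of this step lie, and where does that place the step among others of its class?

In the labelled reactant `C[C@@H:3]1[CH:4]=[C:7](c2cccc(F)c2)[CH2:2][N:1]=[N:9]1`, C3 carries a methyl group and one hydrogen, and it is a stereocentre bonded to N9 and C4. Its neighbour C4 carries one hydrogen. C7, the next carbon round the ring, bears a phenyl group with a fluorine at a meta position. C2 is a methylene carbon between C7 and N1, with two hydrogens and no further group. N1 and N9 carry no substituent. The ring holds six atoms: C3, C4, C7, C2, N1 and N9. It has one carbon-carbon double bond, C4-C7, and one nitrogen-nitrogen double bond, N1-N9.

The reaction as drawn is `C[C@@H:3]1[CH:4]=[C:7](c2cccc(F)c2)[CH2:2][N:1]=[N:9]1>>C/[CH:3]=[CH:4]/[C:7](c1cccc(F)c1)=[CH2:2].[N:1]#[N:9]`. As drawn, from left to right, this step is a retro-Diels-Alder loss of dinitrogen from a 3,6-dihydropyridazine to a diene.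

Two bonds break, C3-N9 and C2-N1, and these are the only two links between the nitrogen pair and the carbon chain. With both gone, the ring has opened into two molecules: dinitrogen `[N:1]#[N:9]` and the open-chain diene `[CH2:2]=[C:7](/[CH:4]=[CH:3]/C)c1cccc(F)c1`. No new link between separate atoms arises: every other change is a change of bond order along bonds already present. N1-N9 rises to a triple bond. C3-C4 rises to a double bond, and C7-C2 rises to a double bond. C4-C7 drops to a single bond. Read along the chain, the four diene carbons run C3, C4, C7, C2. The methyl group therefore stands on one terminal carbon, C3, and the other terminal carbon, C2, is a methylene end. The fluorophenyl group stands on the inner carbon C7, directly beside C2, and the inner carbon C4 keeps its one hydrogen. The two breaking bonds differ in their carbon ends as drawn: C3-N9 ends on a carbon with a methyl group, and C2-N1 ends on a carbon with two hydrogens and a neighbour bearing the fluorophenyl group. The diene is drawn with the methyl group and C7 trans across C3-C4.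

Energies are electronic, at B3LYP-D3(BJ)/def2-SVP in the gas phase, counted from the minimum at the reactant end of the path; how far a bond has come means the share made of its change in Wiberg bond order between the path's two ends. The step has a barrier of 9.0 kcal/mol and a reaction energy of -31.1 kcal/mol. At the saddle point C3-N9 measures 1.90 Å (bond order 0.53) and C2-N1 measures 1.76 Å (bond order 0.64). At the saddle point the two breaking bonds have come 38% of their way on the mean; its class, 274 steps computed alike, has a median of 38%, with eight of ten from 35% to 41%: this step lies inside that span. Cut in two at their median reaction energy, -31.5 kcal/mol, these steps stand so: the more downhill half has its saddle points at a median of 38%, the other half at 39%: within a point of each other: in this class the two halves do not part; this step is of the less downhill half. Three classes computed alike, in the order of their median reaction energies, each with that median and with the median of how far the bonds have come at its saddle points: this step's class, 274 steps: -31.5 kcal/mol, 38%; a ring closure of an alpha-diazoimine to a 1,2,3-triazole, 54 steps: -22.4 kcal/mol, 20%; a [2+2] cycloreversion of a cyclobutanone to a ketene and an alkene, 32 steps: +22.7 kcal/mol, 52%. Eight of ten or more of the steps of this step's class keep within 3 points of its median; allow for as much on a next step of the class.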